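The question: for the step `N[C:7](N)=[N:3]O.C/[CH:4]=[CH:8]\N>>C[C@@H:4]1[C:7](N)(N)[N:3](O)[C@@H:8]1N`, how high is the barrier, how long are the two forming bonds at the transition state, and where on the path does that transition state stand?

A forecaster was shown the structures, the bonds that change, the level and the medium, and it saw none of the numbers of the calculation. Partner A is `C/[CH:4]=[CH:8]\N`, which bears C4 and C8, and partner B is `N[C:7](N)=[N:3]O`, which bears N3 and C7. In the drawing, C4 carries the methyl group and C8 carries an amino group, while C7 carries two amino groups and N3 carries a hydroxyl group. C4-C7 and C8-N3 form as new bonds and close a four-membered ring of C4, C7, N3 and C8, while C8-C4 drops to a single bond and C7-N3 drops to a single bond.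

The forecaster reasoned that adding two pi bonds in a single step would be electronically unfavourable. It reasoned that the amino group on C8 would push electron density onto C4, which would make C4 the nucleophilic end of partner A. The forecaster thought that the hydroxyl group on N3 would pull electron density toward nitrogen and would leave C7 as the electrophilic carbon. The natural contact should be C4 toward C7, and the forecaster pictured N3 closing the ring onto C8. At the transition state C4-C7 should therefore stand close to a forming bond, while C8-N3 should remain long. The forecaster expected the two amino groups on C7 to blunt its electrophilicity, and it expected partner A to lose conjugation. From such costs the forecaster inferred a figure for the barrier above the complex of the two partners. The forecaster judged that a largely formed bond and a distant second bond would go with a central transition state.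

Now the calculation. What follows is electronic energy at ωB97M-V/def2-TZVP on geometries from B3LYP-D3(BJ)/def2-SVP in the gas phase wherever nothing else is named, with each barrier counted from the complex of the two partners. The reshaping of the partners is the first energy to look at. The electronic distortion energy of partner B at B3LYP-D3(BJ)/def2-SVP in the gas phase, 31.5 kcal/mol, is larger than that of partner A, 12.3 kcal/mol. Between the reshaped partners the calculation has an electronic interaction energy of 6.0 kcal/mol between the two distorted partners at the transition state at B3LYP-D3(BJ)/def2-SVP in the gas phase. For the frontier orbitals, the gap from the HOMO of partner A to the LUMO of partner B at B3LYP-D3(BJ)/def2-SVP, 6.7 eV, and the gap from the HOMO of partner B to the LUMO of partner A at B3LYP-D3(BJ)/def2-SVP, 6.7 eV, are about the same.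

The next question is the height of the saddle point. In the calculation, with the saddle point and the minima on both sides kept as optimised at B3LYP-D3(BJ)/def2-SVP, the barrier in electronic energy above the complex of the two partners in the gas phase comes to 61.6 kcal/mol at B3LYP-D3(BJ)/def2-SVP, 62.5 kcal/mol at M06-2X/def2-TZVP and 60.9 kcal/mol at ωB97M-V/def2-TZVP. The blind forecast of 32.0 kcal/mol for the barrier in electronic energy above the complex of the two partners at ωB97M-V/def2-TZVP//B3LYP-D3(BJ)/def2-SVP in the gas phase lies 28.9 kcal/mol under the calculated value. Closing the ring comes with a reaction energy in electronic energy between the minima at the two ends of the path at ωB97M-V/def2-TZVP//B3LYP-D3(BJ)/def2-SVP in the gas phase that comes to 8.7 kcal/mol.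

Next, the two forming bonds at the saddle point. The optimised structure has C4-C7 measuring 1.95 Å at the transition state. The forecast of 2.02 Å for C4-C7 is 0.07 Å longer than the calculated value and counts as a hit. For the other new bond, the calculation has C8-N3 measuring 2.31 Å. The forecast of 2.40 Å for C8-N3 is 0.09 Å longer than the calculated value and counts as a hit. The closed ring has C4-C7 measuring 1.57 Å at the product end of the path and C8-N3 measuring 1.54 Å.

What remains is the place of the saddle point on the path. The bond orders are of Wiberg's kind, in the IAO basis and the charges are IAO charges, at B3LYP-D3(BJ)/def2-SVP. Next comes the charge carried by each partner. Partner A has given up 0.29 e of charge at the transition state, and partner B has taken up 0.29 e of charge at the transition state. The new bonds stand at a bond order of 0.48 for C4-C7 at the transition state and a bond order of 0.19 for C8-N3. The two bonds drawn double in the partners stand at a bond order of 1.17 for C8-C4 and a bond order of 1.14 for C7-N3. C4-C7 has covered 52% of the way to its product bond order, and C8-N3 has covered 21% of the way to its product bond order. On average the two forming bonds stand at 37% of their change in bond order. The blind forecast that the transition state would be central does not hold: this is an early transition state.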